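Look at the step `O[CH:8]=[O:6].C=C(C)[CH:5]([OH:1])[CH3:4]>>C=C(C)[CH:5]=[O:1].O[CH:8]([OH:6])[CH3:4]`. Two bonds have to form, C8-C4 and O6-H1, and two have to break, C4-C5 and H1-O1. What else changes? C5-O1 rises to a double bond and C8-O6 drops to a single bond. Read the drawing atom by atom: C4, a methyl carbon on C5, ends up on C8, and H1, which starts on O1, ends up on O6. On the right you get `C=C(C)C=O` and `CC(O)O`.

Where does the calculation place all this? At the saddle point the reacting atoms form a ring of six atoms: C8, C4, C5, O1, H1 and O6. That saddle point and the minima on both sides were optimised at B3LYP-D3(BJ)/def2-SVP, and every other level you will meet here is a single point on those geometries.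

That leaves two questions open for you. How high is the barrier at the geometry's own level, and what is the reaction energy? And how far does each number differ from level to level?

Start with the convention: the level is B3LYP-D3(BJ)/def2-SVP in the gas phase and the energies are given in electronic energy, unless something else is named; a barrier is counted from the separated molecules. For this step the calculation finds a barrier in electronic energy above the separated molecules at B3LYP-D3(BJ)/def2-SVP in the gas phase that comes to 63.6 kcal/mol. Between the two sides it has a reaction energy of 9.2 kcal/mol in electronic energy between the separate, relaxed molecules of the two sides at B3LYP-D3(BJ)/def2-SVP in the gas phase.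

Which level comes next? Take the one that shares the basis set. The single point on the saddle point yields a barrier in electronic energy above the separated molecules at B3LYP/def2-SVP//B3LYP-D3(BJ)/def2-SVP in the gas phase that comes to 68.6 kcal/mol. What is the shift? Going from B3LYP-D3(BJ)/def2-SVP to B3LYP/def2-SVP//B3LYP-D3(BJ)/def2-SVP, in electronic energy in the gas phase, raises the barrier, counted from the separated molecules, by 5.0 kcal/mol. The single points on the minima add a reaction energy of 7.9 kcal/mol in electronic energy between the separate, relaxed molecules of the two sides at B3LYP/def2-SVP//B3LYP-D3(BJ)/def2-SVP in the gas phase.

And the last level? The saddle point now comes out with a barrier in electronic energy above the separated molecules at M06-2X/def2-TZVP//B3LYP-D3(BJ)/def2-SVP in the gas phase that comes to 73.5 kcal/mol. How large is that shift? Going from B3LYP-D3(BJ)/def2-SVP to M06-2X/def2-TZVP//B3LYP-D3(BJ)/def2-SVP, in electronic energy in the gas phase, raises the barrier, counted from the separated molecules, by 9.9 kcal/mol. For the reaction itself, the same single points give a reaction energy of 8.8 kcal/mol in electronic energy between the separate, relaxed molecules of the two sides at M06-2X/def2-TZVP//B3LYP-D3(BJ)/def2-SVP in the gas phase.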